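One starting structure, two products, and they differ only in the geometry of one double bond. I write the start with its labels: `O=[C:9]1[CH:5]=[CH:7][C@:8]1(F)c1ccncc1`. That is a four-membered ring ketone with a double bond in the ring. C8 carries the fluorine and the pyridine ring, and C8 is joined to the carbonyl carbon C9.

Now I open the ring. C9-C8 breaks. C9-C5 rises to a double bond, C7-C8 rises to a double bond, and C5-C7 drops to a single bond. Those changes are the same on both paths. C9 ends up with double bonds to oxygen and to C5, and the result is an open chain with a ketene end. Nothing leaves and nothing joins: each product is an isomer of the start.

The fork sits at C7-C8. C8 holds two different groups, and C7 holds C5 and a hydrogen. That gives two forms of the new alkene. The Z-alkene path ends in `O=[C:9]=[CH:5]/[CH:7]=[C:8](\F)c1ccncc1`, with the fluorine on the same side of C7-C8 as C5. The E-alkene path ends in `O=C=C/C=C(/F)c1ccncc1`, with the fluorine on the opposite side.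

Three questions stand open. How high is each barrier? Which path has the smaller one, and by how much? And what differs between the two transition states?

I start with the energies, and I fix their terms. Energies are given in electronic energy at ωB97M-V/def2-TZVP//B3LYP-D3(BJ)/def2-SVP in the gas phase, unless something else is named, and a barrier is counted from the reactant at its lowest located minimum. Now I put the Z-alkene path and the E-alkene path over the same reactant. From the E-alkene path to the Z-alkene path the barrier in electronic energy above the reactant at its lowest located minimum at ωB97M-V/def2-TZVP//B3LYP-D3(BJ)/def2-SVP in the gas phase goes up by 6.9 kcal/mol, from 25.9 kcal/mol to 32.8 kcal/mol. That gap gives the verdict: the E-alkene path is favoured over the Z-alkene path, of the paths computed.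

Next I go to the transition states themselves, and I need a measure for the bonds. By bond order is meant the Wiberg bond order in the IAO basis, by charge the IAO charge, at B3LYP-D3(BJ)/def2-SVP. How far along is each path at its saddle point? The transition state is late in both paths. And the breaking bond, with the charges at its two ends? The two paths are about the same in the share of its change in bond order that C9-C8 has made, the charge on C9 and the charge on C8, all at the transition state.

I turn to the two product sides. How do they stand against the reactant? In the calculation, the reaction energy in electronic energy between the separate, relaxed molecules of the two sides at ωB97M-V/def2-TZVP//B3LYP-D3(BJ)/def2-SVP in the gas phase on the Z-alkene path, -7.7 kcal/mol, is lower than that on the E-alkene path, -4.2 kcal/mol.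

I look once more at the barriers, now with the method of the geometry optimisation, and there the barrier in electronic energy above the reactant at its lowest located minimum at B3LYP-D3(BJ)/def2-SVP in the gas phase on the E-alkene path, 21.1 kcal/mol, is lower than that on the Z-alkene path, 27.2 kcal/mol.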